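`O=[C:7]1O[CH2:8][C:4](O)=[C:9]1O`

Student: In this lactone, how can one ring come apart into two molecules in a single move, and where along the way does the energy peak?

Start with the ring of four atoms in which everything happens: C7, C8, C4 and C9. In the reactant `O=[C:7]1O[CH2:8][C:4](O)=[C:9]1O` they all belong to a five-membered ring, whose fifth member is the ring oxygen between C7 and C8. C7 is the carbonyl carbon, C8 is the methylene carbon, and C4 and C9 are the two carbons of the double bond, each carrying a hydroxyl group. In the reactant C7 is bonded to C9, C9 to C4, and C4 to C8, while C8 and C7 are linked only through the oxygen.

Now look at the products, `O=[C:7]1O[CH2:8]1` and `O[C:9]#[C:4]O`. The three-membered ring holds C7, C8 and the oxygen, so C8-C7 forms. The other fragment keeps C9 and C4 with their hydroxyl groups, so C8-C4 breaks and C7-C9 breaks. Between C9 and C4 the drawn double bond becomes a triple bond.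

That leaves several questions open. How high is the barrier? Where on the path does the transition state lie? Do the two breaking bonds give way in one motion, or does one of them hold on while the other goes?

Two conventions are needed to follow the path. On the bonding side, charges are IAO charges and bond orders are Wiberg bond orders in the IAO basis. On the energy side, what follows is electronic energy at B3LYP-D3(BJ)/def2-SVP in the gas phase wherever nothing else is named, with each barrier counted from the minimum at the reactant end of the path.

Begin at the reactant end and look at the three bonds of the methylene and carbonyl carbons. The calculation finds that at 2% of the stretch of the path in which the bonds change the electronic energy at B3LYP-D3(BJ)/def2-SVP in the gas phase is 48.3 kcal/mol above the minimum at the reactant end of the path, with C8-C7 at 2.07 Å (bond order 0.03), C8-C4 at 1.69 Å (0.91), C7-C9 at 1.47 Å (0.97).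

Next, look for the top of the profile and at how the same three bonds stand there. According to the calculation, the transition state lies at 58% of the stretch of the path in which the bonds change. At that place, at 58% of the stretch of the path in which the bonds change the electronic energy at B3LYP-D3(BJ)/def2-SVP in the gas phase is 135.2 kcal/mol above the minimum at the reactant end of the path, with C8-C7 at 1.61 Å (bond order 0.70), C8-C4 at 2.55 Å (0.12), C7-C9 at 1.52 Å (0.84).

The height of this point is the answer to your question about the peak. The calculation gives a 135.2 kcal/mol barrier in electronic energy above the minimum at the reactant end of the path at B3LYP-D3(BJ)/def2-SVP in the gas phase. On the same geometries a second treatment gives a 137.7 kcal/mol barrier in electronic energy above the minimum at the reactant end of the path at ωB97M-V/def2-TZVP//B3LYP-D3(BJ)/def2-SVP in the gas phase.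

Now the question of sequence for the two bonds that break. The calculation finds that along the path C8-C4 changes before C7-C9. For the new bond of the small ring against the same breaking bond, along the path C8-C7 changes before C7-C9.

You asked about a single move, and on that the calculation says the path has a single stage.

Finally, go to the product end and see what is left between the carbonyl carbon and the departing two-carbon fragment. There the calculation shows that at 99% of the stretch of the path in which the bonds change the electronic energy at B3LYP-D3(BJ)/def2-SVP in the gas phase is 112.1 kcal/mol above the minimum at the reactant end of the path, with C8-C7 at 1.45 Å (bond order 0.96), C8-C4 at 2.96 Å (0.00), C7-C9 at 2.18 Å (0.16).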